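Three drawn bonds have to change in `C[N+:2](C)([C@@H:7](CCC(F)F)[CH3:1])[O-:8]>>FC(F)CC[CH:7]=[CH2:1].C[N:2](C)[OH:8]`: H1-O8 forms, H1-C1 breaks and C7-N2 breaks. The step drawn here, read from left to right, is a Cope elimination.

Read the left side atom by atom. N2 carries a formal positive charge and two methyl groups, and O8, bonded to N2, carries the formal negative charge. C7 is bonded to N2, and it also holds one hydrogen, the carbon C1 and a chain of two methylene groups ending in a difluoromethyl group. C1 is a methyl carbon, and H1 is one of its three hydrogens. On the right side, the former H1 is bonded to O8 in `C[N:2](C)[OH:8]`, where N2 is neutral as drawn. C1-C7 rises to a double bond in `C=CCCC(F)F`, and the difluoromethyl end of the chain is untouched.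

How high is the barrier for this step? How far does that number differ from level to level? And what separates the two sides of the step in energy at each level?

The saddle point and the minima on both sides were optimised at B3LYP-D3(BJ)/def2-SVP. Every other level here is a single point on those geometries. Throughout, energies are given in electronic energy at B3LYP-D3(BJ)/def2-SVP in the gas phase and a barrier is counted from the reactant at its lowest located minimum, unless something else is named.

The shifts come ahead of the barriers, each one counted from the geometry's own level. One level keeps the same functional and swaps the basis set. Set against B3LYP-D3(BJ)/def2-SVP, B3LYP-D3(BJ)/6-31G(d)//B3LYP-D3(BJ)/def2-SVP raises the barrier, counted from the reactant at its lowest located minimum, by 3.4 kcal/mol; both barriers are in electronic energy in the gas phase. The next level has another functional and another basis set. Set against B3LYP-D3(BJ)/def2-SVP, M06-2X/6-311+G(d,p)//B3LYP-D3(BJ)/def2-SVP raises the barrier, counted from the reactant at its lowest located minimum, by 9.2 kcal/mol; both barriers are in electronic energy in the gas phase. The remaining level again has a functional and a basis set of its own. Set against B3LYP-D3(BJ)/def2-SVP, ωB97X-D/def2-TZVP//B3LYP-D3(BJ)/def2-SVP raises the barrier, counted from the reactant at its lowest located minimum, by 6.1 kcal/mol; both barriers are in electronic energy in the gas phase.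

Now the barriers themselves, in the same order, starting at the level of the geometries. The reactant faces a barrier of 20.5 kcal/mol in electronic energy above the reactant at its lowest located minimum at B3LYP-D3(BJ)/def2-SVP in the gas phase. With the swapped basis set, the step has a barrier of 23.9 kcal/mol in electronic energy above the reactant at its lowest located minimum at B3LYP-D3(BJ)/6-31G(d)//B3LYP-D3(BJ)/def2-SVP in the gas phase. The next single point yields a barrier of 29.7 kcal/mol in electronic energy above the reactant at its lowest located minimum at M06-2X/6-311+G(d,p)//B3LYP-D3(BJ)/def2-SVP in the gas phase. For the remaining level, the step carries a barrier of 26.6 kcal/mol in electronic energy above the reactant at its lowest located minimum at ωB97X-D/def2-TZVP//B3LYP-D3(BJ)/def2-SVP in the gas phase.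

That leaves the two sides of the step, `C[C@H](CCC(F)F)[N+](C)(C)[O-]` on the left and `C=CCCC(F)F` with `CN(C)O` on the right. The step carries a 9.3 kcal/mol reaction energy in electronic energy between the separate, relaxed molecules of the two sides at B3LYP-D3(BJ)/def2-SVP in the gas phase. Next stands a 12.4 kcal/mol reaction energy in electronic energy between the separate, relaxed molecules of the two sides at B3LYP-D3(BJ)/6-31G(d)//B3LYP-D3(BJ)/def2-SVP in the gas phase. Then comes a 9.9 kcal/mol reaction energy in electronic energy between the separate, relaxed molecules of the two sides at M06-2X/6-311+G(d,p)//B3LYP-D3(BJ)/def2-SVP in the gas phase. The remaining level gives an 8.1 kcal/mol reaction energy in electronic energy between the separate, relaxed molecules of the two sides at ωB97X-D/def2-TZVP//B3LYP-D3(BJ)/def2-SVP in the gas phase.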